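`C1C[N+:6]([O-:2])=[CH:3]C1.C/[CH:8]=[CH:5]/C>>C[C@@H:8]1[C@H:3]2CCC[N:6]2[O:2][C@H:5]1C`

`C1C[N+:6]([O-:2])=[CH:3]C1.C/[CH:5]=[CH:8]/C=O>>C[C@H:5]1[O:2][N:6]2CCC[C@H:3]2[C@@H:8]1C=O`

The two reactions shown share their class: either one, taken from left to right as drawn, is a 1,3-dipolar cycloaddition of a nitrone to an alkene.

The single change between the two drawings is the group on C8: a methyl group in the methyl member, a formyl group in the formyl member. On the left-hand side of each reaction stand two molecules. One is the cyclic nitrone, a ring of five atoms that holds N6 and C3 joined by a double bond, with O2 bonded to N6; N6 carries the plus charge and O2 the minus charge. The other is an open-chain alkene with the double bond C8-C5 and a methyl group on C5. On the right-hand side of each reaction stands one molecule of two fused rings: the original ring, and a new ring of five atoms running O2, N6, C3, C8, C5, with the two rings sharing N6 and C3. Two bonds form, C3-C8 and O2-C5. C3-N6 drops to a single bond, C8-C5 drops to a single bond, and the charges on N6 and O2 are gone. The changed group sits directly on C8, an atom whose bonds change: on the left-hand side on a carbon of the double bond, on the right-hand side on a ring carbon bonded to C3 and C5.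

The four reaction energies are electronic energies, computed for the gas phase; which member has the lower, that is the more negative, reaction energy is said only for differences above 1.0 kcal/mol; reactants and products keep the structures optimised at B3LYP-D3(BJ)/def2-SVP, at whichever level their energy is computed; either member's reaction energy is a difference between the separate, relaxed molecules of the two sides: right-hand side less left-hand side.

The methyl member's reaction energy at B3LYP-D3(BJ)/def2-SVP amounts to -29.7 kcal/mol, the formyl member's to -24.9 kcal/mol; the methyl member's reaction energy is the lower of the two, by 4.8 kcal/mol.

At B3LYP-D3(BJ)/def2-TZVP, -22.8 kcal/mol is computed as the reaction energy of the methyl member, -17.3 kcal/mol as that of the formyl member; the methyl member's reaction energy is the lower of the two, by 5.5 kcal/mol.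

The difference, the formyl member's reaction energy less the methyl member's, is itself a reaction energy: that of a formal exchange, the formyl member's reaction run forwards and the methyl member's run backwards.

Putting B3LYP-D3(BJ)/def2-TZVP in place of B3LYP-D3(BJ)/def2-SVP shifts the methyl member's reaction energy by +6.9 kcal/mol and the formyl member's by +7.6 kcal/mol; that takes the difference from +4.8 kcal/mol to +5.5 kcal/mol: a change of 0.7 kcal/mol.

For this class the count runs over 542 pairs, which draw on 654 reactions: by size, reaction energies shift by 7.4 kcal/mol in the median and differences change by 0.6 kcal/mol; eight in ten differences change by no more than 1.2 kcal/mol; a lower member is named at B3LYP-D3(BJ)/def2-SVP in 389 pairs; at B3LYP-D3(BJ)/def2-TZVP that member stays lower in 358, gives way in none, and the call is too close in 31; the pairs counted for the class include this pair.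

For one more pair from the class, carry the difference at B3LYP-D3(BJ)/def2-SVP over unchanged; eight times out of ten the difference at B3LYP-D3(BJ)/def2-TZVP lies within 1.2 kcal/mol of that; the lower member stays the lower in 358 of 389 pairs that can be ranked; a difference changes by 0.6 kcal/mol in the median, a reaction energy on its own shifts by 7.4 kcal/mol: at least twice as much; the accuracy of either level is not what these counts test.

Carried over unchanged, this pair's difference would be off by 0.7 kcal/mol, within the 1.2 kcal/mol allowed; the methyl member stays the lower member, at B3LYP-D3(BJ)/def2-SVP and at B3LYP-D3(BJ)/def2-TZVP.

How often such an estimate holds was counted on some computed cases of the class; for further cases it may hold less often.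

On the same geometries the more reliable ωB97M-V/def2-TZVP gives reaction energies of -34.5 kcal/mol for the methyl member and -29.9 kcal/mol for the formyl member.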